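How far along its path does the saddle point of this step lie, and where does that put the step among the others of its class?

As drawn in `COC/[C:3](C)=[S+:2]/[O-:9].COC(=O)[CH:1]=[CH2:7]>>COC[C@:3]1(C)[S:2][O:9][CH2:7][C@H:1]1C(=O)OC`, C3 of the sulfine carries a methyl group and a methoxymethyl group and is doubly bonded to S2, which in turn holds O9. S2 bears a formal positive charge and O9 a formal negative charge. In the other partner, C1 and C7 are the two alkene carbons: C1 carries one hydrogen and a methyl ester group, whose carbonyl carbon is bonded directly to C1, while C7 is a methylene end with two hydrogens.

The step drawn here, read from left to right, is a 1,3-dipolar cycloaddition of a sulfine (a thiocarbonyl oxide) to an alkene.

The three-atom unit C3, S2, O9 meets the two alkene carbons with both of its ends. Two bonds form: C3-C1 joins the sulfine carbon to the alkene carbon that bears the ester group, and O9-C7 joins the sulfine oxygen to the methylene end. In the same step, C3-S2 drops to a single bond, and C1-C7 drops to a single bond as well. The S2-O9 link is drawn as a single line on both sides of the arrow. All atoms of both partners end up in the product, and the product carries no formal charges. In the product the chain runs C3, S2, O9, C7, C1 and closes back onto C3 through the new bond C3-C1, so a ring closes that holds sulfur bonded to oxygen. C3 is now a quaternary ring carbon with four different neighbours: the methyl group, the methoxymethyl group, S2 and C1. C1 keeps its hydrogen and its ester group and stands between C3 and C7, so the ester group sits on the ring carbon next to the one with the methyl and methoxymethyl groups. C7 is a ring methylene bonded to O9 and C1. Both C3 and C1 are drawn with a defined configuration. At the saddle point the reacting atoms form a ring of five atoms, and the shape is exo, with the ester carbonyl group s-trans to the reacting double bond C1-C7.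

Counted from the complex of the two partners, the energies are electronic, at B3LYP-D3(BJ)/def2-SVP in the gas phase; how far a bond has come is measured by the share made of its change in Wiberg bond order from end to end of the path. The step has a barrier of 15.9 kcal/mol and a reaction energy of -29.5 kcal/mol. The saddle point in numbers: C3-C1 2.39 Å (bond order 0.29) and O9-C7 1.98 Å (bond order 0.43). On the mean the two forming bonds have come 37% of their way at the saddle point; the 299 steps of its class computed alike show a median of 37%, eight of ten between 33% and 39%: this step lies inside that span. These steps split at their median reaction energy, -30.6 kcal/mol: the more downhill half has its saddle points at a median of 36%, the other half at 38%: in this class the bonds have come less far at the saddle points of the more downhill steps; this step is of the less downhill half. Three classes computed alike, in the order of their median reaction energies, each with that median and with the median of how far the bonds have come at its saddle points: a loss of carbon dioxide from a dioxazolone to an isocyanate (the Lossen type), 65 steps: -46.0 kcal/mol, 45%; this step's class, 299 steps: -30.6 kcal/mol, 37%; a loss of dihydrogen from a five-membered ring (a 1,4-elimination across the ring), 128 steps: +10.1 kcal/mol, 47%. A next step of this step's class has 4 points to allow for around the class's median: eight of ten or more of its steps keep within that; less far the more downhill that next step is. A basis as small as def2-SVP describes oxidised sulfur poorly. On the same geometries the more reliable ωB97M-V/def2-TZVP gives this step a barrier of 24.2 kcal/mol and a reaction energy of -25.6 kcal/mol. At ωB97M-V/def2-TZVP the median reaction energy for this step's class would be about -27 kcal/mol in place of -30.6 kcal/mol.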